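Let us put the reactant on the board, `C[C@@H:7](c1ccco1)/[CH:2]=[CH:8]\[CH:6]=[CH2:5]`, and read what is attached where. C7 carries four things: a methyl group, a furan ring joined through the carbon next to its oxygen, the hydrogen H7, and the chain that starts at C2. That chain is a diene, C2 double-bonded to C8, then C6 double-bonded to the terminal methylene C5. The product is `C/[C:7](c1ccco1)=[CH:2]/[CH:8]=[CH:6]\[CH3:5]`.

What has to happen between the two drawings? H7-C7 breaks and H7-C5 forms, all in the same step. The double bonds are redrawn along the chain. C7-C2 rises to a double bond. C8-C6 rises to a double bond. C2-C8 drops to a single bond. C6-C5 drops to a single bond. The methylene end becomes a methyl group, and the new diene now begins at the carbon that holds the furan ring.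

The saddle point and the minima on both sides of it are optimised at B3LYP-D3(BJ)/def2-SVP; each of the other levels we bring in is a single point on those structures. Our questions are plain ones. How high is the barrier for moving H7 across? What does each of the other levels make of it? By how much does each differ from the geometry's own level?

Before any energy goes on the board, the convention: energies are given in electronic energy at B3LYP-D3(BJ)/def2-SVP in the gas phase, unless something else is named, and a barrier is counted from the reactant at its lowest located minimum.

For the hydrogen shift, the geometry's own level yields a barrier of 32.2 kcal/mol in electronic energy above the reactant at its lowest located minimum at B3LYP-D3(BJ)/def2-SVP in the gas phase. We now go through the remaining levels by name, one at a time. With the dispersion term removed we have a barrier of 35.0 kcal/mol in electronic energy above the reactant at its lowest located minimum at B3LYP/def2-SVP//B3LYP-D3(BJ)/def2-SVP in the gas phase. Next we write down a barrier of 36.0 kcal/mol in electronic energy above the reactant at its lowest located minimum at B3LYP/6-31G(d)//B3LYP-D3(BJ)/def2-SVP in the gas phase. Then we note a barrier of 30.2 kcal/mol in electronic energy above the reactant at its lowest located minimum at PBE0-D3(BJ)/def2-SVP//B3LYP-D3(BJ)/def2-SVP in the gas phase. The remaining entry is a barrier of 36.7 kcal/mol in electronic energy above the reactant at its lowest located minimum at ωB97X-D/def2-TZVP//B3LYP-D3(BJ)/def2-SVP in the gas phase.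

The reaction energies get a paragraph of their own. For the step as optimised, the calculation finds a reaction energy of -9.4 kcal/mol in electronic energy between the separate, relaxed molecules of the two sides at B3LYP-D3(BJ)/def2-SVP in the gas phase. Beside it we set a reaction energy of -9.6 kcal/mol in electronic energy between the separate, relaxed molecules of the two sides at B3LYP/def2-SVP//B3LYP-D3(BJ)/def2-SVP in the gas phase and a reaction energy of -10.1 kcal/mol in electronic energy between the separate, relaxed molecules of the two sides at B3LYP/6-31G(d)//B3LYP-D3(BJ)/def2-SVP in the gas phase. The other two entries are a reaction energy of -9.6 kcal/mol in electronic energy between the separate, relaxed molecules of the two sides at PBE0-D3(BJ)/def2-SVP//B3LYP-D3(BJ)/def2-SVP in the gas phase and a reaction energy of -6.3 kcal/mol in electronic energy between the separate, relaxed molecules of the two sides at ωB97X-D/def2-TZVP//B3LYP-D3(BJ)/def2-SVP in the gas phase.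

Now the shifts of the barrier, in the same order of levels. At B3LYP-D3(BJ)/def2-SVP, in electronic energy, the D3(BJ) dispersion term lowers the barrier, counted from the reactant at its lowest located minimum, by 2.9 kcal/mol. Going from B3LYP-D3(BJ)/def2-SVP to B3LYP/6-31G(d)//B3LYP-D3(BJ)/def2-SVP, in electronic energy in the gas phase, raises the barrier, counted from the reactant at its lowest located minimum, by 3.8 kcal/mol. Going from B3LYP-D3(BJ)/def2-SVP to PBE0-D3(BJ)/def2-SVP//B3LYP-D3(BJ)/def2-SVP, in electronic energy in the gas phase, lowers the barrier, counted from the reactant at its lowest located minimum, by 1.9 kcal/mol. Going from B3LYP-D3(BJ)/def2-SVP to ωB97X-D/def2-TZVP//B3LYP-D3(BJ)/def2-SVP, in electronic energy in the gas phase, raises the barrier, counted from the reactant at its lowest located minimum, by 4.6 kcal/mol.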